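What can be read off the drawings before any energy is asked for? In `C1CC1[N+:7](=[CH2:6])[O-:1]` the nitrogen N7 carries a cyclopropyl ring, the oxygen O1 has a formal negative charge, and C6 is an unsubstituted methylene end. In `CO[C:4]#[CH:9]` a methoxy group sits on C4, while C9 bears only hydrogen. C6-C9 forms and O1-C4 forms, and the product `COC1=CCN(C2CC2)O1` is a ring of five atoms.

How high should the climb be? The forecaster reasoned that the linear alkyne would have to bend. It thought that the methoxy-bearing partner would give a less strongly polarised pairing, so a moderate barrier was expected. The forecaster argued that two sigma bonds would replace two pi bonds and that the product ring should be relaxed with a conjugated enol ether, so it expected a strongly negative reaction energy.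

A number needs its convention: what follows is electronic energy at ωB97M-V/def2-TZVP on geometries from B3LYP-D3(BJ)/def2-SVP in the gas phase wherever nothing else is named, with each barrier counted from the separated molecules. The saddle point then stands at a barrier in electronic energy above the separated molecules at ωB97M-V/def2-TZVP//B3LYP-D3(BJ)/def2-SVP in the gas phase that comes to 11.6 kcal/mol. On that height, the blind forecast of 14.0 kcal/mol for the barrier in electronic energy above the separated molecules at ωB97M-V/def2-TZVP//B3LYP-D3(BJ)/def2-SVP in the gas phase lies 2.4 kcal/mol over the calculated value. The product side closes with a reaction energy of -61.1 kcal/mol in electronic energy between the separate, relaxed molecules of the two sides at ωB97M-V/def2-TZVP//B3LYP-D3(BJ)/def2-SVP in the gas phase. The blind forecast of -42.0 kcal/mol for the reaction energy in electronic energy between the separate, relaxed molecules of the two sides at ωB97M-V/def2-TZVP//B3LYP-D3(BJ)/def2-SVP in the gas phase lies 19.1 kcal/mol over the calculated value.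

Which kind of energy is meant? With the vibrations counted in, going from electronic energy to electronic energy with zero-point energy at B3LYP-D3(BJ)/def2-SVP in the gas phase raises the barrier, counted from the separated molecules, by 1.1 kcal/mol. One kind further, going from electronic energy to enthalpy at B3LYP-D3(BJ)/def2-SVP in the gas phase moves the barrier, counted from the separated molecules, by 0.6 kcal/mol, which counts as about the same. The free-energy count yields a barrier in free energy (harmonic, 1 atm) above the separated molecules at ωB97M-V/def2-TZVP//B3LYP-D3(BJ)/def2-SVP in the gas phase that comes to 24.9 kcal/mol. How are soft vibrations handled? In the treatment after Grimme each vibration's entropy lies between that of a harmonic oscillator and that of a free rotor, closer to the rotor the softer the vibration, while zero-point energy and enthalpy stay harmonic. That treatment leaves a barrier in free energy (low modes after Grimme, 1 atm) above the separated molecules at ωB97M-V/def2-TZVP//B3LYP-D3(BJ)/def2-SVP in the gas phase that comes to 25.4 kcal/mol. With the other standard state the same treatment shows a barrier in free energy (low modes after Grimme, 1 M) above the separated molecules at ωB97M-V/def2-TZVP//B3LYP-D3(BJ)/def2-SVP in the gas phase that comes to 23.5 kcal/mol.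

From where is the count taken? The two partners also form a complex, and from it the calculation finds a barrier in electronic energy above the complex of the two partners at ωB97M-V/def2-TZVP//B3LYP-D3(BJ)/def2-SVP in the gas phase that comes to 17.5 kcal/mol.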